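Which bonds have to be made and broken in `C[C:8](C)=[CH:5]O.C[CH2:3][CH:9]=O>>C[C:8](C)([CH:5](O)[CH:9]=O)[CH2:3]C`, and how high is the barrier of that step?

C3-C8 and C9-C5 have to be made and C3-C9 has to be broken, while C8-C5 drops to a single bond. A class here gathers steps in which the same bonds change; in this step two carbon-carbon bonds form, a carbon-carbon bond breaks and a carbon-carbon double bond becomes a single bond; its fellow members are steps that start from two molecules, from a public data set, recomputed here. Of a structure only the changing bonds, and which of them have an atom in common, decide on membership; 10 non-hydrogen atoms is the largest member's size.

Take the two molecules in turn. The enol `C[C:8](C)=[CH:5]O` carries its double bond between C8 and C5. C8 bears two methyl groups, and C5 bears a hydroxyl group and one hydrogen. The aldehyde `C[CH2:3][CH:9]=O` is propanal. Its carbonyl carbon C9 bears one hydrogen, a doubly bonded oxygen and the methylene carbon C3, and C3 with its methyl group makes up an ethyl group on C9.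

All four reacting atoms are carbon. C3-C9 breaks, which parts the ethyl group from C9. C3-C8 forms at the methyl-bearing end of the double bond, and C9-C5 forms at the hydroxyl-bearing end. At the saddle point C3, C8, C5 and C9 form a ring of four atoms, with C3-C8, C9-C5, C3-C9 and C8-C5 as its sides.

The product `C[CH2:3][C:8](C)(C)[CH:5](O)[CH:9]=O` has two new centres: C8 is a quaternary carbon bearing the ethyl group, two methyl groups and C5, and C5 bears the hydroxyl group, one hydrogen and a formyl group.

In this class two molecules meet at the saddle point; its barriers here are measured from the separated molecules, at B3LYP-D3(BJ)/def2-SVP, on that level's own geometries and harmonic frequencies, each gas ideal at 1 atm, 298.15 K. A free energy of activation holds more than the electronic barrier: the changes in zero-point energy and thermal enthalpy, and the entropy change times minus the temperature. A correction of +14.5 kcal/mol leads from this step's barrier of 60.9 kcal/mol in electronic energy to 75.4 kcal/mol in free energy. By itself the entropy term is +15.0 kcal/mol: two molecules that moved freely are one unit at the saddle point, and that motion is now vibration. Over 186 counted steps of the class: a median correction of +13.8 kcal/mol, +12.2 kcal/mol to +15.2 kcal/mol for four in five; this step's correction lies inside that range. An estimate for a further step of the class: its electronic barrier and 13.8 kcal/mol on top, give or take 1.6 kcal/mol; at least four counted steps in five bear that out. The rule's answer for this step is 74.7 kcal/mol, the calculated barrier 75.4 kcal/mol; they part by 0.7 kcal/mol: inside the margin.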